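`N#C[C@H:8]([CH2:4]C(F)(F)F)[O:7][CH:6]=[O:9]>>N#C/[CH:8]=[CH:4]/C(F)(F)F.[O:7]=[CH:6][OH:9]`

`CO[CH2:4][C@@H:8](C#N)[O:7][CH:6]=[O:9]>>CO/[CH:4]=[CH:8]/C#N.[O:7]=[CH:6][OH:9]`

As drawn, from left to right, either reaction is an ester pyrolysis (syn elimination of an acid from a carboxylic or carbonic ester).

One thing changes between the two starting materials: the group on C4, which is a trifluoromethyl group in the trifluoromethyl member and a methoxy group in the methoxy member. Each starting material is a formate ester. C8 carries the cyano group, one hydrogen and the ester oxygen O7. O7 links to the formyl carbon C6, whose carbonyl oxygen is O9. C8 is also bonded to C4, which holds two hydrogens, H4 among them, and the varied group. The same bonds change in both members. H4-O9 forms, while H4-C4 and C8-O7 break. C4-C8 rises to a double bond, O7-C6 rises to a double bond, and C6-O9 drops to a single bond. The varied group is attached directly to C4, a reacting atom that loses its bond to H4, and the group stays on C4 with its own bonds unchanged in the drawing. Each member gives formic acid, with the former H4 on O9, plus an alkene between C4 and C8, drawn with the cyano group on C8 trans to the varied group on C4.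

No structure is optimised anew for either level: the geometries are those of B3LYP-D3(BJ)/def2-SVP; all barriers here are electronic energies in the gas phase; two barriers that lie 1.0 kcal/mol or less apart count as too close to call; for either member a barrier is the height above the reactant at its lowest located minimum.

At B3LYP-D3(BJ)/def2-SVP the barrier is 45.6 kcal/mol for the trifluoromethyl member and 49.3 kcal/mol for the methoxy member: the trifluoromethyl member has the lower barrier, by 3.7 kcal/mol.

At ωB97M-V/def2-TZVP the calculation gives 50.6 kcal/mol for the trifluoromethyl member and 55.5 kcal/mol for the methoxy member; the gap is 4.9 kcal/mol, and the lower barrier is the trifluoromethyl member's.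

The barriers move by +5.0 kcal/mol for the trifluoromethyl member and by +6.2 kcal/mol for the methoxy member between B3LYP-D3(BJ)/def2-SVP and ωB97M-V/def2-TZVP; the gap between the two, counted as the methoxy member's barrier less the trifluoromethyl member's, changes from +3.7 kcal/mol to +4.9 kcal/mol, by 1.2 kcal/mol.

Taking the counted pairs of the class together, 202 pairs of 216 reactions, barriers move by 5.0 kcal/mol in the median, gaps by 0.6 kcal/mol, each taken without its sign; in eight of ten pairs the gap moves by 1.2 kcal/mol at most; 144 of the pairs have a gap that is called at B3LYP-D3(BJ)/def2-SVP: at ωB97M-V/def2-TZVP the order is kept in 130 of these, turned round in none and too close to call in 14; this pair is one of those counted.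

For a further pair of this class, the gap at B3LYP-D3(BJ)/def2-SVP carries over to ωB97M-V/def2-TZVP as it is, within 1.2 kcal/mol in eight cases of ten; a barrier by itself moves by 5.0 kcal/mol in the median, at least twice as far as a gap (0.6 kcal/mol); none of these numbers says how accurate either level is.

Here the gap moves by 1.2 kcal/mol, which is within the allowance of 1.2 kcal/mol; the order of the two holds, with the trifluoromethyl member the lower at B3LYP-D3(BJ)/def2-SVP as at ωB97M-V/def2-TZVP.

How often such an estimate holds was counted on some computed cases of the class; for further cases it may hold less often.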